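Start with the drawing: `C/[CH:5]=[C:6](\C)[O:4][B:1](C)C.[CH2:2]=[O:7]>>C[C@H:5]([C:6](C)=[O:4])[CH2:2][O:7][B:1](C)C`. On the left, `C/[CH:5]=[C:6](\C)[O:4][B:1](C)C` has a methyl group on each carbon of its double bond, C5 and C6. C5 also has a hydrogen, and C6 also carries O4, which links it to B1, a boron with two methyl groups of its own. The partner `[CH2:2]=[O:7]` is formaldehyde: C2 carries two hydrogens beside O7. As drawn, from left to right, this step is an aldol addition of a boron enolate to an aldehyde over a ring of six in which boron passes from the enolate's oxygen to the aldehyde's. On the right stands one molecule, `C[B:1](C)[O:7][CH2:2][C@H:5](C)[C:6](C)=[O:4]`, a ketone whose chain ends in an oxygen bonded to boron. Two bonds are new on this side. C5-C2 forms, the carbon-carbon link that joins the two molecules. B1-O7 forms, which puts the boron on the former aldehyde oxygen. One bond is gone: O4-B1 breaks, and O4 is left on C6 with no boron on it. C6-O4 rises to a double bond, the carbonyl of the ketone. C5-C6 drops to a single bond, and O7-C2 drops to a single bond as well. C2 is now a methylene group standing between C5 and O7. C5 is a stereocentre in the product, drawn with one configuration. A reaction energy here is the product side's energy less the reactant side's, taken between the separate, relaxed molecules of the two sides; the class is one in which two molecules become one; a single level serves throughout, B3LYP-D3(BJ)/def2-SVP in the gas phase, for geometries and harmonic frequencies too; each species counts as an ideal gas at 1 atm, 298.15 K; what is called the entropy term is minus the temperature times the change of entropy: plus where entropy is lost, minus where it is gained. The correction of this step is +16.0 kcal/mol: its reaction energy is -35.9 kcal/mol in electronic energy and -19.9 kcal/mol in free energy. +12.4 kcal/mol is the entropy term by itself: two freely moving molecules have become one, which trades translation and rotation for vibration; the remaining +3.6 kcal/mol of the correction comes from zero-point energy and thermal enthalpy. For the 30,148 computed steps of whatever class in which two molecules become one, the largest with 28 non-hydrogen atoms, +18.1 kcal/mol is the median correction, and from +16.0 kcal/mol to +19.8 kcal/mol lie four in five; so the rule by the count of molecules reads, for a step of no known class: its electronic reaction energy plus 18.1 kcal/mol, with 2.1 kcal/mol as the margin. The margin is too narrow for some kinds of joining, though, whose correction is only about 15 kcal/mol. Among 70 counted steps of this class the median correction is +16.3 kcal/mol; +15.0 kcal/mol to +16.9 kcal/mol holds four in five; the step told here stands inside that range. With the class known, add 16.3 kcal/mol to a further step's electronic reaction energy to get the one in free energy, with a margin of 1.3 kcal/mol (how far that range reaches from its median: at least four in five of the counted steps stay within that margin); what the margin covers is the correction's spread, not the error of a reaction energy. For this step the count of molecules alone leads to -17.8 kcal/mol, the calculation to -19.9 kcal/mol: a gap of 2.1 kcal/mol, inside the count's margin of 2.1 kcal/mol. By the class's median, -35.9 kcal/mol plus 16.3 kcal/mol, the estimate for this step is -19.6 kcal/mol: a gap of 0.3 kcal/mol to the computed -19.9 kcal/mol, inside the class's margin of 1.3 kcal/mol; the nearer estimate is the class's.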